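Look first at what is drawn: `CC(=O)[C:5]#[N+:2][O-:7]` and `C[C:9]#[C:1]Br`. In the first molecule, C5 carries an acetyl group and is joined to N2, which in turn is joined to O7. In the second, C1 carries the bromine and C9 carries the methyl group. As drawn, from left to right, this step is a 1,3-dipolar cycloaddition of a nitrile oxide to an alkyne. Which bonds have to form? Two of them, C5-C1 and O7-C9. The product, `CC(=O)c1noc(C)c1Br`, has a five-membered ring with the acetyl group, the bromine and the methyl group on three neighbouring ring atoms.

So how hard should this be? The forecaster reasoned that the acetyl group would lower the frontier orbitals of the dipole and make it more reactive. It expected a cost from the two substituted ends of the alkyne and from bending both linear partners. The forecaster judged that the acetyl group would compensate for that cost. And the energy of the whole step? The forecaster reasoned that two pi bonds would be traded for two new sigma bonds and that the product ring would add to the release.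

Now you need a convention: what follows is electronic energy at ωB97M-V/def2-TZVP on geometries from B3LYP-D3(BJ)/def2-SVP in the gas phase wherever nothing else is named, with each barrier counted from the separated molecules. How high is the climb? The calculation gives a barrier of 16.1 kcal/mol in electronic energy above the separated molecules at ωB97M-V/def2-TZVP//B3LYP-D3(BJ)/def2-SVP in the gas phase. The blind forecast of 12.5 kcal/mol for the barrier in electronic energy above the separated molecules at ωB97M-V/def2-TZVP//B3LYP-D3(BJ)/def2-SVP in the gas phase was 3.6 kcal/mol too low. For the whole step, you get a -89.9 kcal/mol reaction energy in electronic energy between the separate, relaxed molecules of the two sides at ωB97M-V/def2-TZVP//B3LYP-D3(BJ)/def2-SVP in the gas phase. The blind forecast of -63.0 kcal/mol for the reaction energy in electronic energy between the separate, relaxed molecules of the two sides at ωB97M-V/def2-TZVP//B3LYP-D3(BJ)/def2-SVP in the gas phase was 26.9 kcal/mol too high.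

Back to the saddle point, and keep it fixed while you change the kind of energy. Put in the zero-point energy and you arrive at a barrier of 16.5 kcal/mol in electronic energy with zero-point energy above the separated molecules at ωB97M-V/def2-TZVP//B3LYP-D3(BJ)/def2-SVP in the gas phase. Enthalpy comes next, with a barrier of 16.2 kcal/mol in enthalpy above the separated molecules at ωB97M-V/def2-TZVP//B3LYP-D3(BJ)/def2-SVP in the gas phase. What is the free energy of activation? It is the height of the saddle point above the separated reactants that enters the rate constant in transition state theory. The harmonic treatment gives a barrier of 27.5 kcal/mol in free energy (harmonic, 1 atm) above the separated molecules at ωB97M-V/def2-TZVP//B3LYP-D3(BJ)/def2-SVP in the gas phase. Treat the low modes after Grimme and you have a barrier of 28.3 kcal/mol in free energy (low modes after Grimme, 1 atm) above the separated molecules at ωB97M-V/def2-TZVP//B3LYP-D3(BJ)/def2-SVP in the gas phase. Now change the standard state: here the harmonic treatment gives a barrier of 25.6 kcal/mol in free energy (harmonic, 1 M) above the separated molecules at ωB97M-V/def2-TZVP//B3LYP-D3(BJ)/def2-SVP in the gas phase. The low-mode treatment gives a barrier of 26.4 kcal/mol in free energy (low modes after Grimme, 1 M) above the separated molecules at ωB97M-V/def2-TZVP//B3LYP-D3(BJ)/def2-SVP in the gas phase.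

What do other levels make of the same geometries? The barrier in electronic energy above the separated molecules in the gas phase, always with the saddle point and the minima on both sides as optimised at B3LYP-D3(BJ)/def2-SVP, comes to 11.9 kcal/mol at B3LYP-D3(BJ)/def2-SVP, 19.1 kcal/mol at M06-2X/def2-TZVP, 14.6 kcal/mol at PBE0-D3(BJ)/def2-TZVP, 16.7 kcal/mol at ωB97X-D/def2-SVP and 16.1 kcal/mol at ωB97M-V/def2-TZVP. Take them one at a time. In electronic energy in the gas phase, the change from B3LYP-D3(BJ)/def2-SVP to M06-2X/def2-TZVP//B3LYP-D3(BJ)/def2-SVP raises the barrier, counted from the separated molecules, by 7.2 kcal/mol. In electronic energy in the gas phase, the change from B3LYP-D3(BJ)/def2-SVP to PBE0-D3(BJ)/def2-TZVP//B3LYP-D3(BJ)/def2-SVP raises the barrier, counted from the separated molecules, by 2.6 kcal/mol. In electronic energy in the gas phase, the change from B3LYP-D3(BJ)/def2-SVP to ωB97X-D/def2-SVP//B3LYP-D3(BJ)/def2-SVP raises the barrier, counted from the separated molecules, by 4.8 kcal/mol.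

Last, what does a continuum medium do to the barrier? Going from the gas phase to a conductor-like polarizable continuum model of acetonitrile at B3LYP-D3(BJ)/def2-SVP, in electronic energy, raises the barrier, counted from the separated molecules, by 1.7 kcal/mol. Going from the gas phase to the SMD (solvation model based on density) continuum model of acetonitrile at B3LYP-D3(BJ)/def2-SVP, in electronic energy, raises the barrier, counted from the separated molecules, by 1.8 kcal/mol. Going from the gas phase to a conductor-like polarizable continuum model of toluene at B3LYP-D3(BJ)/def2-SVP, in electronic energy, moves the barrier, counted from the separated molecules, by 0.9 kcal/mol, which counts as about the same. Going from the gas phase to the SMD (solvation model based on density) continuum model of toluene at B3LYP-D3(BJ)/def2-SVP, in electronic energy, raises the barrier, counted from the separated molecules, by 1.6 kcal/mol.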